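Question: what has to change in `N#C[C:10]1=[C:7](C#N)[C@@H:6]2[CH2:8][CH2:4][C@H:3]1[CH:2]=[C:11]2c1c(F)c(F)c(F)c(F)c1F>>N#C[c:10]1[c:7](C#N)[cH:6][c:11](-c2c(F)c(F)c(F)c(F)c2F)[cH:2][cH:3]1.[CH2:8]=[CH2:4]`, and what barrier does the calculation give for this step?

C6-C8 and C3-C4 have to break; no bond forms between atoms that were unbonded, and every other change is a change of order in a bond already present. As drawn, from left to right, this step is a retro-Diels-Alder loss of an alkene from a bicyclooctadiene to an arene.

The reactant has two bridgehead carbons, C6 and C3, each bearing one hydrogen, and three two-carbon bridges join them. One bridge consists of C7, bonded to C6, and C10, bonded to C3; these two carbons share a double bond and each bears a cyano group. A second bridge consists of C11, bonded to C6, and C2, bonded to C3; these two carbons also share a double bond. C11 bears the pentafluorophenyl group, and C2 bears one hydrogen. The remaining bridge is saturated: the methylene carbons C8 and C4 are bonded to each other, C8 to C6 and C4 to C3, and they carry hydrogens and nothing else.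

Breaking C6-C8 and C3-C4 releases this bridge as ethene, and C4-C8 rises to a double bond. C6 and C3 each lose one bond to carbon and keep their hydrogen. The six carbons C3, C2, C11, C6, C7 and C10 stay in one ring, which is now a benzene ring: C6-C7, C6-C11, C10-C3 and C3-C2 gain double-bond character, while C7-C10 and C2-C11, drawn double in the reactant, become ring bonds of the arene. This new ring carries cyano groups on the neighbouring carbons C7 and C10, the pentafluorophenyl group on C11, and hydrogen on C6, C2 and C3.

On geometries from B3LYP-D3(BJ)/def2-SVP throughout: electronic energies in the gas phase, with barriers from the reactant at its lowest located minimum. The barrier of this step: 31.4 kcal/mol at B3LYP-D3(BJ)/def2-SVP; 36.9 kcal/mol at ωB97M-V/def2-TZVP; the move, +5.5 kcal/mol. Over 112 steps of the class, computed alike, that change has a median of +6.6 kcal/mol; its middle eight tenths run from +5.8 kcal/mol to +7.9 kcal/mol: this step lies under the lower end of that span. The barrier at B3LYP-D3(BJ)/def2-SVP with the class's median added came within 1.3 kcal/mol of the barrier at ωB97M-V/def2-TZVP in eight of ten or more of these steps: allow for as much on a next step of the class. For this step the sum is 38.0 kcal/mol and the barrier at ωB97M-V/def2-TZVP 36.9 kcal/mol: 1.1 kcal/mol apart, within the allowance; the allowance is the longer of the span's two sides, so a step beyond the span's nearer end can still lie within the allowance; without the median added the miss is 5.5 kcal/mol; this step is itself among the 112 steps counted.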